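Here is what I have: `N#Cc1cccc([C@H:9]2[CH:6]=[CH:5][CH2:3][S@:7](=O)[O:2]2)c1>>N#Cc1cccc(/[CH:9]=[CH:6]/[CH:5]=[CH2:3])c1.O=[S:7]=[O:2]`.

The forecaster pictured a six-membered ring opening at the two single bonds that tie the sulfur dioxide fragment to the carbon chain.

As drawn, from left to right, this step is a retro-hetero-Diels-Alder loss of sulfur dioxide from a sultine to a diene.

I read the drawing and commit to it. The ring runs C9, C6, C5, C3, S7, O2. C9 carries the aryl ring. The cyano group sits meta on that aryl ring. C3 is a methylene end. S7 bears one oxygen outside the ring and O2 inside it. Two bonds break: C3-S7 and C9-O2. C5-C6 drops to a single bond. C3-C5 rises to a double bond. C6-C9 rises to a double bond. O2-S7 rises to a double bond. The four ring carbons stay joined as the diene. S7 and O2 leave as sulfur dioxide.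

Now the forecaster's reasoning, one step at a time. The forecaster reasoned that the benzylic C9 would take on partial positive character as C9-O2 stretched. It thought the aryl ring would stabilise that character. The forecaster mistook C3, which is allylic, for an unactivated methylene. It expected C3-S7 to stretch less in proportion. Both bonds should still be clearly stretched at the saddle point.

The barrier came next in that reasoning. The forecaster argued that releasing a small stable molecule should ease the fragmentation. It thought the entropy gained on splitting one molecule into two would lower the free-energy barrier. It judged that this ring should open more readily than an all-carbon cyclohexene.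

The look of the saddle point came last. The forecaster pictured both bonds stretched and the diene still unfinished. It concluded that the transition state should sit near the middle of the path.

Now the calculation. I take the carbon-sulfur bond and begin with C3-S7 at 1.85 Å at the reactant end of the path. Next comes C3-S7 at 2.19 Å at the transition state. The forecast of 2.35 Å for C3-S7 is 0.16 Å longer than the calculated value.

I move to the carbon-oxygen bond. It runs from C9-O2 at 1.44 Å at the reactant end of the path to C9-O2 at 1.96 Å at the transition state. The forecast of 2.15 Å for C9-O2 is 0.19 Å longer than the calculated value.

Lengths alone leave me short, so I want bond orders and charges. Bond orders are Wiberg bond orders in the IAO basis and charges are IAO charges, at B3LYP-D3(BJ)/def2-SVP.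

The breaking bonds stand at a bond order of 0.50 for C3-S7 at the transition state and a bond order of 0.40 for C9-O2. The carbon chain shows a bond order of 1.31 for C3-C5, a bond order of 1.30 for C6-C9 and a bond order of 1.54 for C5-C6. Between the two heteroatoms I find a bond order of 1.08 for O2-S7.

I check the departing fragment. On the ring oxygen I read a charge of -0.57 e on O2 at the reactant end of the path and a charge of -0.68 e on O2 at the transition state. The sulfur shows a charge of 1.25 e on S7 at the reactant end of the path and a charge of 1.27 e on S7 at the transition state.

How far have the breaking bonds come? C3-S7 has made 43% of its change in bond order, and C9-O2 has made 57% of its change in bond order. The two breaking bonds have made 50% of their change in bond order on average. The step also carries a synchronicity of 0.86 at the transition state. The blind forecast that the transition state would be central holds: the saddle point is central.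

Only the energy remains. Energies are given in free energy (harmonic, 1 atm) at ωB97M-V/def2-TZVP//B3LYP-D3(BJ)/def2-SVP in the gas phase, unless something else is named, and a barrier is counted from the minimum at the reactant end of the path.

I set down the balance of the step: a -0.6 kcal/mol reaction energy in free energy (harmonic, 1 atm) between the minima at the two ends of the path at ωB97M-V/def2-TZVP//B3LYP-D3(BJ)/def2-SVP in the gas phase.

Then the climb itself, where the calculation gives a barrier of 20.3 kcal/mol in free energy (harmonic, 1 atm) above the minimum at the reactant end of the path at ωB97M-V/def2-TZVP//B3LYP-D3(BJ)/def2-SVP in the gas phase. The blind forecast of 27.0 kcal/mol for the barrier in free energy (harmonic, 1 atm) above the minimum at the reactant end of the path at ωB97M-V/def2-TZVP//B3LYP-D3(BJ)/def2-SVP in the gas phase lies 6.7 kcal/mol over the calculated value.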